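`C[N:4]([CH2:1][CH:5]=[CH2:7])[C:2](c1ccc([N+](=O)[O-])cc1)=[CH2:6]`

Only what is drawn can be trusted at the outset. N4 carries a methyl group and is bonded to C1 and C2. C2 bears a nitrophenyl ring and stands double-bonded to the terminal C6. C1 is joined to C5, and C5 stands double-bonded to the terminal C7. The step as drawn is `C[N:4]([CH2:1][CH:5]=[CH2:7])[C:2](c1ccc([N+](=O)[O-])cc1)=[CH2:6]>>C/[N:4]=[C:2](\c1ccc([N+](=O)[O-])cc1)[CH2:6][CH2:7][CH:5]=[CH2:1]`. As drawn, from left to right, this step is a Claisen-type [3,3]-sigmatropic rearrangement of an allyl vinyl or allyl aryl ether, sulfide or amine.

What has to change? C6-C7 forms and N4-C1 breaks. C2-N4 rises to a double bond, C1-C5 rises to a double bond, C6-C2 drops to a single bond and C5-C7 drops to a single bond. At the transition state the reacting atoms form a ring of six atoms in a chair.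

What would one expect from the structures alone? The forecaster reasoned that the step traded an enamine for an imine. It judged the imine the more stable of the two and expected a downhill step. It thought conjugation with the nitroaryl ring would add to that. For the barrier, the forecaster reasoned that the nitrogen lone pair would make this shift faster than the all-carbon version. It expected the methyl and aryl groups to add some cost in the chair. It expected the nitro group to raise the barrier slightly by reducing nucleophilicity at C6.

A barrier needs a definition before it needs a value. Which energy is meant, and counted from where? The level is ωB97M-V/def2-TZVP//B3LYP-D3(BJ)/def2-SVP in the gas phase, the energies are given in electronic energy and a barrier is counted from the reactant at its lowest located minimum, unless something else is named. For this step the calculation gives a 41.5 kcal/mol barrier at ωB97M-V/def2-TZVP//B3LYP-D3(BJ)/def2-SVP in the gas phase, in electronic energy, above the reactant at its lowest located minimum. The blind forecast of 27.0 kcal/mol for the barrier in electronic energy above the reactant at its lowest located minimum at ωB97M-V/def2-TZVP//B3LYP-D3(BJ)/def2-SVP in the gas phase lies 14.5 kcal/mol under the calculated value.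

Is the bare electronic energy enough? Zero-point energy is the vibrational energy that a molecule keeps even at absolute zero. With it included, the calculation arrives at a 40.0 kcal/mol barrier at ωB97M-V/def2-TZVP//B3LYP-D3(BJ)/def2-SVP in the gas phase, in electronic energy with zero-point energy, above the reactant at its lowest located minimum. At B3LYP-D3(BJ)/def2-SVP in the gas phase, electronic energy with zero-point energy in place of electronic energy lowers the barrier, counted from the reactant at its lowest located minimum, by 1.5 kcal/mol.

What of enthalpy? The next kind of energy brings a 39.7 kcal/mol barrier at ωB97M-V/def2-TZVP//B3LYP-D3(BJ)/def2-SVP in the gas phase, in enthalpy, above the reactant at its lowest located minimum. At B3LYP-D3(BJ)/def2-SVP in the gas phase, enthalpy in place of electronic energy lowers the barrier, counted from the reactant at its lowest located minimum, by 1.8 kcal/mol.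

And free energy, the quantity a sceptic asks for? Here one finds a 40.9 kcal/mol barrier at ωB97M-V/def2-TZVP//B3LYP-D3(BJ)/def2-SVP in the gas phase, in free energy (harmonic, 1 atm), above the reactant at its lowest located minimum. At B3LYP-D3(BJ)/def2-SVP in the gas phase, free energy (harmonic, 1 atm) in place of electronic energy moves the barrier, counted from the reactant at its lowest located minimum, by 0.6 kcal/mol: the two values count as about the same. The treatment of the low modes enters with a 40.5 kcal/mol barrier at ωB97M-V/def2-TZVP//B3LYP-D3(BJ)/def2-SVP in the gas phase, in free energy (low modes after Grimme, 1 atm), above the reactant at its lowest located minimum. At B3LYP-D3(BJ)/def2-SVP in the gas phase, free energy (low modes after Grimme, 1 atm) in place of electronic energy moves the barrier, counted from the reactant at its lowest located minimum, by 1.0 kcal/mol: the two values count as about the same. The standard state remains to be checked, and it comes as a 40.9 kcal/mol barrier at ωB97M-V/def2-TZVP//B3LYP-D3(BJ)/def2-SVP in the gas phase, in free energy (harmonic, 1 M), above the reactant at its lowest located minimum and a 40.5 kcal/mol barrier at ωB97M-V/def2-TZVP//B3LYP-D3(BJ)/def2-SVP in the gas phase, in free energy (low modes after Grimme, 1 M), above the reactant at its lowest located minimum.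

So far the count began at the reactant at its lowest located minimum. What if it begins elsewhere? The minimum at the reactant end of the path is a starting point of its own, with a 39.2 kcal/mol barrier at ωB97M-V/def2-TZVP//B3LYP-D3(BJ)/def2-SVP in the gas phase, in electronic energy, above the minimum at the reactant end of the path.

Where, then, does the step end? The step yields a -8.8 kcal/mol reaction energy at ωB97M-V/def2-TZVP//B3LYP-D3(BJ)/def2-SVP in the gas phase, in electronic energy, between the minima at the two ends of the path. The step also shows a -6.6 kcal/mol reaction energy at B3LYP-D3(BJ)/def2-SVP in the gas phase, in electronic energy, between the minima at the two ends of the path. The calculation adds a -6.5 kcal/mol reaction energy at ωB97M-V/def2-TZVP//B3LYP-D3(BJ)/def2-SVP in the gas phase, in electronic energy, between the reactant and the product, each at its lowest located minimum. The blind forecast of -18.0 kcal/mol for the reaction energy in electronic energy between the reactant and the product, each at its lowest located minimum at ωB97M-V/def2-TZVP//B3LYP-D3(BJ)/def2-SVP in the gas phase lies 11.5 kcal/mol under the calculated value.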